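The bonds at stake in `C(N(C[CH:5]=[CH2:4])c1c(ccc([c:1]1)O)Cl)(=O)c1cnc(C(C)(C)C)cn1>>C(=O)(N1C[CH:5][CH2:4][c:1]2c1c(Cl)ccc2O)c1cnc(cn1)C(C)(C)C` are C4-C1, which forms, and C4-C5, which turns into a single bond. No bond is drawn as broken. C1 is a ring carbon of the aryl group and carries the unpaired electron in the reactant; its two ring neighbours bear the amide nitrogen and the hydroxyl group. C4 is the terminal methylene carbon of the allyl group, and its neighbour C5 is joined to the methylene carbon on the amide nitrogen. That nitrogen also carries the carbonyl group attached to a pyrazine ring with a tert-butyl group. In the product the unpaired electron stands on C5, inside the new ring, and the chlorine and hydroxyl groups remain on the aryl ring. The change drawn is a closure of a six-membered ring by an aryl radical at an allyl group. How close have C4 and C1 come at the transition state, and how far has C4-C5 stretched there? The double bond of the reactant has C4-C5 at 1.32 Å at the reactant end. The saddle point has C4-C5 of length 1.35 Å at the saddle, beside C4-C1 at 2.34 Å at the saddle point. The optimised product has C4-C1 at 1.51 Å at the product end and C4-C5 measuring 1.49 Å at the product end of the path. How large is the barrier, and where does the step come out in energy? For the energies, gas-phase electronic energy is meant, measured from the starting minimum. OrbMol v2 (a neural network potential) yielded both energies and geometries. The calculation yields a barrier of 3.2 kcal/mol. Next comes a -39.4 kcal/mol reaction energy, from the first minimum to the last. The path was followed from a single initial conformer. The potential stands in for ωB97M-V in def2-TZVPD.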